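The question is which bonds change in the step `COC(=O)[C:6]1=[C:4](c2cccc(F)c2)[C@@H:9]2O[C@H:5]1[CH:7]=[CH:3]2>>COC(=O)[c:6]1[c:4](-c2cccc(F)c2)[cH:9]o[cH:5]1.[CH:3]#[CH:7]`, and how high its barrier stands. Nothing new has to be joined: C9-C3 breaks and C5-C7 breaks. Every other change is one of bond order between atoms that are already neighbours. To see where these bonds lie, read the reactant. It is a bicyclic molecule whose six-membered carbon ring runs C6, C4, C9, C3, C7, C5 and back to C6, with one oxygen atom bridging C9 and C5. C9 and C5 are the two bridgeheads, and each carries one hydrogen. Besides the oxygen, two bridges of two carbons join them. One is C4-C6, drawn as a double bond, with the meta-fluorophenyl group on C4 and the methyl ester group on C6. The other is C7-C3, also drawn as a double bond, with one hydrogen on each carbon. The two bonds that break are therefore the ones tying this unsubstituted bridge to the bridgeheads, C9 to C3 and C5 to C7. C3 and C7 leave as acetylene, `[CH:3]#[CH:7]`, where C7-C3 rises to a triple bond. What remains is the five-membered ring that already exists in the reactant, made of the oxygen, C9, C4, C6 and C5, and it becomes the furan `COC(=O)[c:6]1[cH:5]o[cH:9][c:4]1-c1cccc(F)c1`. Inside it C9-C4 rises to a double bond, C6-C5 rises to a double bond, and C4-C6 drops to a single bond. The oxygen keeps its bonds to C9 and C5, and these two carbons keep their hydrogens. The ester group stays on C6 and the fluorophenyl group on C4, so the two substituents stand on neighbouring carbons of the furan. That makes six bonds that change in the same step: two that break and four whose order changes.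

Each number in a solvent rests on single points at the gas-phase geometries, in electronic energy at B3LYP-D3(BJ)/def2-SVP, and is set against the gas phase; the barrier is counted from the minimum at the reactant end of the path; up to 0.5 kcal/mol counts as about the same. The calculation gives this step a barrier of 37.7 kcal/mol in the gas phase. For acetonitrile, the conductor-like model raises the barrier by 0.1 kcal/mol; SMD raises it by 1.2 kcal/mol: the first counts as about the same as in the gas phase. For toluene, the conductor-like model leaves the barrier unchanged to the tenth of a kcal/mol; SMD raises it by 1.5 kcal/mol: the first counts as about the same as in the gas phase. In the conductor-like model the barrier comes out about the same in acetonitrile and in toluene: 0.1 kcal/mol apart. By charge is meant the IAO charge. The labelled atoms are the carbons C3, C4, C5, C6, C7 and C9 of the reactant as drawn, at which C9-C3 breaks, C5-C7 breaks, C9-C4 and C6-C5 each rise to a double bond, C7-C3 rises to a triple bond and C4-C6 drops to a single bond. Signs aside, the labelled atoms bear about as much charge at the transition state as at the reactant end of the path. In every 100 steps computed alike whose labelled atoms bear about as much charge, signs aside, at the transition state, acetonitrile in the conductor-like model lowers the barrier in 51, raises it in 16 and leaves it about the same in 33: this step belongs to the 33 with about the same barrier; in SMD acetonitrile raises this step's barrier.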